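Exam question: trace the step `[CH:5]#[N+:6][S-:1].c1coc([C:2]#[N:4])n1>>c1coc(-[c:2]2[s:1][n:6][cH:5][n:4]2)n1` along its path from the reactant end to the product end.

At the reactant end of the path stand two separate molecules. One molecule, `[CH:5]#[N+:6][S-:1]`, is a chain of three atoms: C5 carries one hydrogen and is joined by a triple bond to N6, and N6 is joined to S1. As drawn, N6 bears a formal positive charge and S1 a formal negative charge. The other molecule, `c1coc([C:2]#[N:4])n1`, is a five-membered ring with one oxygen and one nitrogen in it. The ring carbon between these two atoms carries a cyano group, whose carbon is C2 and whose nitrogen is N4. C2 and N4 are joined by a triple bond as drawn.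

The product, `c1coc(-[c:2]2[s:1][n:6][cH:5][n:4]2)n1`, keeps that ring and holds a new five-membered ring made of C2, S1, N6, C5 and N4. Two bonds must form to close it: C5-N4 and S1-C2. The two ends of the chain thus add across the cyano group, S1 going to C2 and C5 going to N4. In the drawn product C5 and N6 are neighbours in the new ring, and so are N4 and C2, and neither pair is drawn with a triple bond any longer. The hydrogen on C5 stays in place, and the ring with the oxygen stays attached to C2 by a single bond.

The step drawn here, read from left to right, is a 1,3-dipolar cycloaddition of a nitrile sulfide to a nitrile.

What follows is electronic energy at B3LYP-D3(BJ)/def2-SVP in the gas phase wherever nothing else is named, with each barrier counted from the complex of the two partners. Charges are IAO charges and bond orders are Wiberg bond orders in the IAO basis.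

Where does the transition state lie? The transition state comes at 32% of the stretch of the path in which the bonds change. How far have the bond changes come there? Judged by how far the bond changes have come at the transition state, 19% on average (under 40% early, over 60% late), the transition state is early; the per cent of the stretch says where it lies on the way, which is another measure. How high does that point stand? The climb comes out as a 9.8 kcal/mol barrier in electronic energy above the complex of the two partners at B3LYP-D3(BJ)/def2-SVP in the gas phase. Beside it stands an 11.5 kcal/mol barrier in electronic energy above the complex of the two partners at ωB97M-V/def2-TZVP//B3LYP-D3(BJ)/def2-SVP in the gas phase. The path has a single stage.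

Beyond the transition state, what lengths and bond orders do C5-N4 and S1-C2 show? At 49% of the stretch of the path in which the bonds change the electronic energy at B3LYP-D3(BJ)/def2-SVP in the gas phase is 5.6 kcal/mol above the complex of the two partners, with C5-N4 at 1.95 Å (bond order 0.50), S1-C2 at 2.42 Å (0.45). The same four atoms, C5, N4, S1 and C2, are the ones to look at again: at 100% of that stretch the energy is -47.2 kcal/mol, with C5-N4 at 1.38 Å (bond order 1.24), S1-C2 at 1.85 Å (1.08).

At 100% of that stretch the path is not yet at its end: the energy there lies 6.4 kcal/mol above the minimum at the product end of the path. The calculation gives a reaction energy of -53.6 kcal/mol in electronic energy between the minima at the two ends of the path at B3LYP-D3(BJ)/def2-SVP in the gas phase.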